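I start with the frontier orbitals of the two molecules, and they need names: partner A is `[O-:9][N+:6]1=[CH:1]CCC1`, which bears C1, N6 and O9, and partner B is `C[C:7]#[C:8]CCC`, which bears C7 and C8. The setting, unless another is named: electronic energy, ωB97M-V/def2-TZVP//B3LYP-D3(BJ)/def2-SVP, the gas phase, with a barrier measured from the complex of the two partners. On one side of my page stand the HOMO of partner A at -5.8 eV at B3LYP-D3(BJ)/def2-SVP and the LUMO of partner A at -0.4 eV at B3LYP-D3(BJ)/def2-SVP. Across from them stand the HOMO of partner B at -6.7 eV at B3LYP-D3(BJ)/def2-SVP and the LUMO of partner B at 1.2 eV at B3LYP-D3(BJ)/def2-SVP. When the two meet, which way do electrons go, and across which gap? The gap from the HOMO of partner A to the LUMO of partner B at B3LYP-D3(BJ)/def2-SVP, 7.0 eV, is larger than the gap from the HOMO of partner B to the LUMO of partner A at B3LYP-D3(BJ)/def2-SVP, 6.3 eV.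

Now the job itself, as drawn: `C1C[N+:6]([O-:9])=[CH:1]C1.CCC[C:8]#[C:7]C>>CCC[C:8]1=[C:7](C)[C@H:1]2CCC[N:6]2[O:9]1`. As drawn, from left to right, this step is a 1,3-dipolar cycloaddition of a nitrone to an alkyne. Reading the drawing, C1 is the ring carbon double-bonded to N6, and N6 also carries O9. C7 and C8 are the two alkyne carbons; C7 bears a methyl group and C8 a propyl chain. Two bonds form, C1-C7 and O9-C8, closing a five-membered ring that shares C1-N6 with the old ring. C1-N6 drops to a single bond, and C7-C8 is drawn triple on the left and double on the right. The methyl group lands on C7 beside the old ring, and the propyl chain on C8 beside O9.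

Questions for the saddle point: how long are the two new bonds there, how far has each come, and does the ring close in one pass or by way of an intermediate? The optimised structure has C1-C7 at 2.18 Å and O9-C8 at 2.11 Å at the transition state, with a single imaginary frequency of 395i cm-1. For scale, the finished ring has a C1-C7 distance of 1.51 Å at the product end of the path and an O9-C8 distance of 1.36 Å. The bond orders are of Wiberg's kind, in the IAO basis and the charges are IAO charges, at B3LYP-D3(BJ)/def2-SVP. The bond order of C1-C7 at the transition state, 0.34, and that of O9-C8, 0.31, are about the same. The other bonds in play stand at a bond order of 1.35 for C1-N6 at the transition state, a bond order of 2.41 for C7-C8 and a bond order of 1.23 for O9-N6. The two forming bonds have made 32% of their change in bond order on average, and the transition state is early. The path runs in one stage.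

What does it cost to bend each partner into that shape? The electronic distortion energy of partner B at B3LYP-D3(BJ)/def2-SVP in the gas phase, 12.6 kcal/mol, is smaller than that of partner A, 13.7 kcal/mol. The 13.7 kcal/mol of electronic energy to distort partner A, the 12.6 kcal/mol of electronic energy to distort partner B and the electronic interaction energy of -15.8 kcal/mol between them add up to the barrier of 10.5 kcal/mol in electronic energy above the separated molecules at B3LYP-D3(BJ)/def2-SVP in the gas phase.

How high is the climb from the complex? The calculation gives a barrier of 22.8 kcal/mol in electronic energy above the complex of the two partners at ωB97M-V/def2-TZVP//B3LYP-D3(BJ)/def2-SVP in the gas phase. And where does the step end? It ends with a reaction energy that comes to -41.2 kcal/mol in electronic energy between the minima at the two ends of the path at ωB97M-V/def2-TZVP//B3LYP-D3(BJ)/def2-SVP in the gas phase.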